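A: Take this reaction: `C1COC([C:1](/[CH:3]=[CH:5]/COC[CH:2]=[CH2:4])=[CH2:6])O1>>C1COC([C:1]2=[CH:3][C@@H:5]3COC[C@@H:2]3[CH2:4][CH2:6]2)O1`. C1 carries the dioxolane ring through that ring's acetal carbon, and C1 also holds a terminal methylene, C6.

B: What stands next to C1 on the other side?

A: C3, which bears one hydrogen and is double-bonded to C5. So C6, C1, C3 and C5 make up a diene, with the dioxolane ring on one of its inner carbons.

B: And what hangs on C5?

A: C5 holds a methylene, which is joined through the ether oxygen to a second methylene on C2. C2 is double-bonded to C4, a terminal methylene, so the tether carries its own alkene.

B: Which ends can meet, then?

A: The tether already links C5 to the neighbourhood of C2, and C6 and C4 are the two methylene ends. C5-C2 forms and C6-C4 forms, so two bonds form, and the step is an intramolecular Diels-Alder reaction.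

B: What does the product hold as drawn?

A: A six-membered carbocycle runs through C1, C3, C5, C2, C4 and C6, with its double bond between C1 and C3. The tether closes a five-membered ring with the ether oxygen in it, and that ring shares C5-C2 with the carbocycle.

B: Does the dioxolane ring take part?

A: No bond at the dioxolane ring or at the ether oxygen changes in this step, and the ring stays on C1.

B: What shape does the transition state take?

A: The calculation finds it cis. No structure was relaxed in a solvent: each number there rests on single points at the gas-phase geometries and is set against the gas phase; energies are electronic, at B3LYP-D3(BJ)/def2-SVP, the barrier counted from the minimum at the reactant end of the path; 0.5 kcal/mol or less counts as about the same. The calculation gives the step a barrier of 17.1 kcal/mol in the gas phase.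

B: In acetonitrile the conductor-like model raises the barrier by 0.2 kcal/mol and SMD raises it by 0.3 kcal/mol: both count as about the same as in the gas phase.

A: In toluene the conductor-like model raises the barrier by 0.1 kcal/mol and SMD raises it by 0.1 kcal/mol: both count as about the same as in the gas phase.

B: In the conductor-like model the barrier comes out about the same in acetonitrile and in toluene: 0.1 kcal/mol apart.

A: By charge is meant the IAO charge.

B: The labelled atoms are the diene carbons C6, C1, C3 and C5 and the alkene carbons C2 and C4: C5-C2 forms, C6-C4 forms, C3-C1 rises to a double bond, C5-C3 drops to a single bond, C1-C6 drops to a single bond, and C2-C4 drops to a single bond.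

A: At the transition state the labelled atoms bear about as much charge, signs aside, as at the reactant end of the path. In every 100 steps computed alike whose labelled atoms bear about as much charge, signs aside, at the transition state, acetonitrile in the conductor-like model lowers the barrier in 46, raises it in 18 and leaves it about the same in 36: this step belongs to the 36 with about the same barrier; in SMD acetonitrile leaves this step's barrier about the same.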